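The reacting atoms of `COC(=O)C[C:6]#[N+:3][S-:2]` lie in a row. C6 is joined to a methylene that leads on to the methyl ester group, N3 stands in the middle with a formal positive charge, and S2 ends the chain with a formal negative charge and no substituent. The second molecule, `c1cc([C:5]#[CH:9])co1`, carries the triple bond C5-C9: C5 bears the furan ring, and C9 bears one hydrogen. The two ends of that triple bond differ, so two ways of joining the molecules can be drawn. Either product carries a new five-membered ring holding sulfur and nitrogen side by side.

On the substituted carbon at sulfur path, C6-C9 and S2-C5 form, as in `COC(=O)C[C:6]#[N+:3][S-:2].c1cc([C:5]#[CH:9])co1>>COC(=O)C[c:6]1[n:3][s:2][c:5](-c2ccoc2)[cH:9]1`. On the substituted carbon at carbon path, C6-C5 and S2-C9 form, as in `COC(=O)C[C:6]#[N+:3][S-:2].c1cc([C:5]#[CH:9])co1>>COC(=O)C[c:6]1[n:3][s:2][cH:9][c:5]1-c1ccoc1`. In the first product the furan ring sits on the ring carbon next to S2, and in the second on the ring carbon next to C6. In each path the drawn triple bonds C6-N3 and C5-C9 end up as ring bonds.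

From the structures alone, one would weigh two arguments. The forecaster reasoned that the large and soft sulfur terminus should prefer the ring-bearing carbon C5. It reasoned that C6 would then pair with the small terminal C9. The forecaster argued that a furan ring beside C6 would force the two substituents toward each other around the forming carbon-carbon bond. The sulfur end was thought to be unencumbered. The forecaster expected that the substituted carbon at sulfur path would have the lower barrier, and it guessed the size of the gap between the two.

From here on, the level is ωB97M-V/def2-TZVP//B3LYP-D3(BJ)/def2-SVP in the gas phase and the energies are given in electronic energy, unless something else is named; a barrier is counted from the separated molecules. The blind forecast that the substituted carbon at sulfur path would have the lower barrier does not hold: the barrier in electronic energy above the separated molecules at ωB97M-V/def2-TZVP//B3LYP-D3(BJ)/def2-SVP in the gas phase on the substituted carbon at sulfur path, 10.6 kcal/mol, is higher than that on the substituted carbon at carbon path, 9.0 kcal/mol. As to the size of the separation, the blind forecast of 2.5 kcal/mol for the gap by which the substituted carbon at sulfur path would lie below the other, both barriers taken in electronic energy above the separated molecules at ωB97M-V/def2-TZVP//B3LYP-D3(BJ)/def2-SVP in the gas phase, came out 4.1 kcal/mol too large.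

With the energies of the two saddle points in view, their geometries come next. The charges are IAO charges and the bond orders are of Wiberg's kind, in the IAO basis, at B3LYP-D3(BJ)/def2-SVP. The calculation places C6-C9 at 2.24 Å and S2-C5 at 2.96 Å at the transition state of the substituted carbon at sulfur path. On the other fork the optimised structure has C6-C5 at 2.35 Å and S2-C9 at 2.63 Å at the transition state of the substituted carbon at carbon path. The two sets of distances name different atoms: in each path S2 reaches the alkyne carbon that the other path gives to C6. As to position along the path, the transition state is early in both paths. Bond by bond, S2-C9 and C6-C5 are about equally far along at the transition state of the substituted carbon at carbon path.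

Energy now comes back into the account. The substituted carbon at carbon path is favoured over the substituted carbon at sulfur path, of the paths computed, and the barrier in electronic energy above the separated molecules at ωB97M-V/def2-TZVP//B3LYP-D3(BJ)/def2-SVP in the gas phase of the substituted carbon at carbon path lies 1.6 kcal/mol below that of the substituted carbon at sulfur path. A second pair of barriers stands beside these: the barrier in electronic energy above the separated molecules at B3LYP-D3(BJ)/def2-SVP in the gas phase on the substituted carbon at sulfur path, 5.2 kcal/mol, and that on the substituted carbon at carbon path, 4.6 kcal/mol, are about the same. Beyond the saddle points lie the products, and the reaction energy in electronic energy between the separate, relaxed molecules of the two sides at ωB97M-V/def2-TZVP//B3LYP-D3(BJ)/def2-SVP in the gas phase on the substituted carbon at sulfur path, -88.9 kcal/mol, and that on the substituted carbon at carbon path, -89.5 kcal/mol, are about the same.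

Charge on the reacting atoms is the remaining question. For the carbon that carries the ester arm, the charge on C6 at the transition state of the substituted carbon at sulfur path, 0.12 e, and that at the transition state of the substituted carbon at carbon path, 0.12 e, are about the same. On the alkyne carbons, the calculation finds -0.26 e on C9 at the transition state of the substituted carbon at sulfur path beside -0.01 e on C5. The other pairing has -0.08 e on C5 at the transition state of the substituted carbon at carbon path beside -0.20 e on C9. For the sulfur terminus, the charge on S2 at the transition state of the substituted carbon at carbon path, 0.04 e, is more positive than that at the transition state of the substituted carbon at sulfur path, -0.02 e. Does the barrier go along with the charge on S2 here? In this pair the lower barrier in electronic energy above the separated molecules at ωB97M-V/def2-TZVP//B3LYP-D3(BJ)/def2-SVP in the gas phase goes with the more positive charge on S2 at the transition state.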